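Which bonds have to be made and broken in the step `C/[N:8]=[C:9](C)/[C:4](C)=[CH:3]/N>>C[N:8]1[C:9](C)=[C:4](C)[C@@H:3]1N`, and where does its barrier stand at two levels of theory on one set of geometries?

Its class: steps of two public data sets, computed anew, in which bonds between the same elements form, break and change their order in the same pattern.

The bond to be made is C3-N8, and it joins the two ends of a chain. No pair of atoms comes apart in this step: the other three changes are changes of order. C4-C3 drops to a single bond, C9-N8 drops to a single bond, and C9-C4 rises to a double bond.

The reactant is one open-chain molecule, with the heavy atoms of its backbone in the sequence N8, C9, C4, C3. It is an imine at one end of that backbone and an enamine at the other: C9-N8 and C4-C3 are its two double bonds, and C9-C4 is the single bond between them. N8 bears a methyl group. C9 and C4 each bear one methyl group. C3, the other end of the chain, bears one hydrogen and an amino group, whose nitrogen stays outside the reacting atoms. No second molecule takes part, and neither side carries a formal charge.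

At the saddle point N8, C9, C4 and C3 form a ring of four atoms.

The product is a four-membered ring with C9-C4 as its one double bond. N8 is now a ring nitrogen with three single bonds, to its methyl group, C9 and C3, and C3 is a saturated stereocentre, drawn as one enantiomer, carrying its hydrogen and the amino group.

Barriers from the minimum at the reactant end of the path, in electronic energy, in the gas phase, on geometries optimised at B3LYP-D3(BJ)/def2-SVP.

The barrier of this step: 30.9 kcal/mol at B3LYP/def2-SVP; 31.2 kcal/mol at B3LYP-D3(BJ)/def2-SVP; the move, +0.3 kcal/mol.

Eight of ten of the 261 steps of its class computed alike show a move between -0.7 kcal/mol and +0.4 kcal/mol, with a median of -0.1 kcal/mol: this step lies inside that span.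

Between B3LYP/def2-SVP and B3LYP-D3(BJ)/def2-SVP the class's median move is small, -0.1 kcal/mol: on a next step of this class computed alike it is the allowance that counts: 0.6 kcal/mol around the barrier at B3LYP/def2-SVP with the median added, as in eight of ten or more of these steps.

For this step the sum is 30.8 kcal/mol and the barrier at B3LYP-D3(BJ)/def2-SVP 31.2 kcal/mol: 0.4 kcal/mol apart, within the allowance; taken as it is, the barrier at B3LYP/def2-SVP misses that at B3LYP-D3(BJ)/def2-SVP by 0.3 kcal/mol; this step is itself among the 261 steps counted.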